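Which groups sit on the reacting atoms of `CC(=O)[N-:4][N+:8](C)=[CH2:9].COB(OC)[C:7]#[CH:6]>>COB(OC)[C:7]1=[CH:6][N:4](C(C)=O)[N:8](C)[CH2:9]1`?

The step drawn here, read from left to right, is a 1,3-dipolar cycloaddition of an azomethine imine to an alkyne.

In the azomethine imine, N4 bears the negative formal charge and an acetyl group, and its neighbour N8 bears the positive formal charge and a methyl group. N8 is double-bonded to C9, a methylene end with two hydrogens. In the alkyne, C7 carries a boron atom with two methoxy groups, and C6 carries one hydrogen.

Which bonds change between these atoms? Two bonds form: C9-C7 forms between the methylene end and the boron-bearing carbon, and N4-C6 forms between the acetylated nitrogen and the hydrogen-bearing carbon. C9-N8 drops to a single bond. C7-C6 is drawn triple in the alkyne and double in the product.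

What does the product look like as drawn? Neither nitrogen carries a formal charge. The ring has five members, two of them nitrogen atoms side by side.

Barriers are heights above the separated molecules; the level is B3LYP-D3(BJ)/def2-SVP throughout, and the kind of energy is electronic; the structures are the gas-phase ones throughout, and a solvent model is laid on them in single-point calculations. For this step the calculation gives a barrier of 4.0 kcal/mol in the gas phase and of 6.7 kcal/mol in a conductor-like polarizable continuum model of acetonitrile: a change of +2.7 kcal/mol.

Among the steps counted for the class, 187 in all, the barrier shifts by a median of +3.1 kcal/mol, in eight of ten steps by +1.7 kcal/mol to +5.7 kcal/mol; this step, itself counted, lies within that span.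

Turning to a further step of this class, the barrier in the gas phase plus 3.1 kcal/mol serves as the estimate of the one in the conductor-like model of acetonitrile; the margin that goes with the estimate is 2.6 kcal/mol, the farthest that the span runs from its median; no error of a continuum model is in that margin, only the spread of the shift; the margin of this class is larger than half of its median shift (2.6 kcal/mol against 3.1 kcal/mol): in eight of ten counted steps the barrier shifts the same way, by +1.7 kcal/mol at one end and +5.7 kcal/mol at the other.

Worked through for this step, 4.0 kcal/mol plus 3.1 kcal/mol equals 7.1 kcal/mol; the calculation in the conductor-like model of acetonitrile gives 6.7 kcal/mol, a distance of 0.4 kcal/mol, inside the margin; the barrier in the gas phase, left as it is, lies 2.7 kcal/mol from the value computed in the conductor-like model of acetonitrile.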